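`O=[C:7]([N:6]=[N+:3]=[N-:2])[c:5]1cccc(C2CCCC2)c1`

C5-N6 has to form, C5-C7 has to break, and N6-N3 has to break. The reaction as drawn is `O=[C:7]([N:6]=[N+:3]=[N-:2])[c:5]1cccc(C2CCCC2)c1>>[N:2]#[N:3].O=[C:7]=[N:6][c:5]1cccc(C2CCCC2)c1`.

As drawn, from left to right, this step is a Curtius rearrangement.

What stands on the left? A single molecule, the acyl azide `[N-:2]=[N+:3]=[N:6][C:7](=O)[c:5]1cccc(C2CCCC2)c1`. Its carbonyl carbon C7 holds a doubly bonded oxygen and has two further partners, the ring carbon C5 and the nitrogen N6. N6 heads a chain of three nitrogens, with a double bond from N6 to N3 and another from N3 to N2. N3 bears a formal positive charge and N2 a formal negative charge. C5 belongs to a six-membered benzene ring, and a cyclopentyl group sits on that ring, meta to C5.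

What stands on the right? Two molecules: dinitrogen, `[N:2]#[N:3]`, made up of N2 and N3, and the isocyanate `O=C=Nc1cccc(C2CCCC2)c1`. Neither bears a formal charge.

Which bonds are new, and which are gone? C5-N6 forms: the ring carbon C5, bound to C7 on the left, is bound to N6 on the right. C5-C7 breaks. N6-N3 breaks as well, and that cut separates N3 and N2 from the rest of the molecule.

What differs among the bonds that remain? C7-N6 rises to a double bond. N3-N2 is drawn double on the left and triple on the right.

What sits at the reacting atoms? C5 has two ring carbons as neighbours on both sides. N6 has two partners on each side: C7 and N3 on the left, C5 and C7 on the right. C7 has three partners on the left and two on the right, the oxygen and N6.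

The energies are electronic, in the gas phase; both levels are run on one set of geometries, from B3LYP-D3(BJ)/def2-SVP; reaction energies are differences between the separate, relaxed molecules of the two sides. From B3LYP/def2-SVP to B3LYP-D3(BJ)/def2-SVP this step's reaction energy goes from -47.0 kcal/mol to -43.8 kcal/mol: the reaction energy shifts by +3.2 kcal/mol. Over 224 counted steps of this class, shifts run from +2.4 kcal/mol to +3.8 kcal/mol in eight cases of ten, with a median of +3.2 kcal/mol; this step, one of those counted, lies inside that span. Given a further step of the class, add 3.2 kcal/mol to the value at B3LYP/def2-SVP, and the result estimates its reaction energy at B3LYP-D3(BJ)/def2-SVP, allowing 0.8 kcal/mol (how far the span above reaches from its median); what the margin covers is the shift's spread among the counted steps, not the error of either level. Worked on this step, -47.0 kcal/mol plus 3.2 kcal/mol makes -43.8 kcal/mol: the value at B3LYP-D3(BJ)/def2-SVP, to the tenth. With the geometries unchanged, a better level, ωB97M-V/def2-TZVP, gives this step a reaction energy of -52.9 kcal/mol.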